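I read the drawing first, the way I read any scheme before trying a reaction: `Fc1ccc([N:6]=[N+:9]=[N-:2])cc1.COB(OC)[CH:1]=[CH2:4]>>COB(OC)[C@@H:1]1[N:2]=[N:9][N:6](c2ccc(F)cc2)[CH2:4]1`. On the azide, N6 carries the phenyl ring with fluorine at the far end of it, N9 is the middle nitrogen of the chain, and N2 is the bare end with nothing attached. On the alkene, C1 carries the boron with its two methoxy groups, and C4 is the plain methylene end. Two new bonds have to be made: N6-C4 joins the nitrogen bearing the ring to the methylene end, and N2-C1 joins the bare nitrogen to the carbon bearing boron. The product is a ring of five atoms, C1, N2, N9, N6 and C4, with the boron group on C1 and the fluorophenyl group on N6.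

As drawn, from left to right, this step is a 1,3-dipolar cycloaddition of an azide to an alkene.

The saddle point and the minima on both sides were optimised at B3LYP-D3(BJ)/def2-SVP, and every other level here is a single point on those structures. How high is the barrier at each of the other levels? How far does each one sit from the number at the level that supplied the structures?

Energies are given in electronic energy at B3LYP-D3(BJ)/def2-SVP in the gas phase and a barrier is counted from the separated molecules, unless something else is named. The calculation gives a barrier of 8.8 kcal/mol in electronic energy above the separated molecules at B3LYP-D3(BJ)/def2-SVP in the gas phase for the climb to the saddle point. The first of the other levels brings a barrier of 11.7 kcal/mol in electronic energy above the separated molecules at PBE0-D3(BJ)/def2-TZVP//B3LYP-D3(BJ)/def2-SVP in the gas phase. Staying with that basis set, the next level brings a barrier of 15.0 kcal/mol in electronic energy above the separated molecules at ωB97M-V/def2-TZVP//B3LYP-D3(BJ)/def2-SVP in the gas phase. Back in the basis set of the geometry's own level stands a barrier of 13.1 kcal/mol in electronic energy above the separated molecules at ωB97X-D/def2-SVP//B3LYP-D3(BJ)/def2-SVP in the gas phase.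

How does the product stand against the two starting molecules? The starting figure is a reaction energy of -29.3 kcal/mol in electronic energy between the separate, relaxed molecules of the two sides at B3LYP-D3(BJ)/def2-SVP in the gas phase. Next comes a reaction energy of -31.6 kcal/mol in electronic energy between the separate, relaxed molecules of the two sides at PBE0-D3(BJ)/def2-TZVP//B3LYP-D3(BJ)/def2-SVP in the gas phase. After that stands a reaction energy of -30.6 kcal/mol in electronic energy between the separate, relaxed molecules of the two sides at ωB97M-V/def2-TZVP//B3LYP-D3(BJ)/def2-SVP in the gas phase. The last of the four is a reaction energy of -35.9 kcal/mol in electronic energy between the separate, relaxed molecules of the two sides at ωB97X-D/def2-SVP//B3LYP-D3(BJ)/def2-SVP in the gas phase.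

Back to the barrier, with each other level set beside the one that supplied the structures and taken in the same order. In electronic energy in the gas phase, the change from B3LYP-D3(BJ)/def2-SVP to PBE0-D3(BJ)/def2-TZVP//B3LYP-D3(BJ)/def2-SVP raises the barrier, counted from the separated molecules, by 2.9 kcal/mol. For the second of them, in electronic energy in the gas phase, the change from B3LYP-D3(BJ)/def2-SVP to ωB97M-V/def2-TZVP//B3LYP-D3(BJ)/def2-SVP raises the barrier, counted from the separated molecules, by 6.2 kcal/mol. For the third, in electronic energy in the gas phase, the change from B3LYP-D3(BJ)/def2-SVP to ωB97X-D/def2-SVP//B3LYP-D3(BJ)/def2-SVP raises the barrier, counted from the separated molecules, by 4.3 kcal/mol.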